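`C[N:4]1[C:5](=[O:3])[C:1](=O)[C:6](Cl)=[C:2]1c1ccccc1`

We start with the bonds that have to go, N4-C5 and C5-C1, and the drawing gives us no new bond to make between separate atoms. Both bonds meet at C5, the carbon that carries O3. Here is the step as drawn: `C[N:4]1[C:5](=[O:3])[C:1](=O)[C:6](Cl)=[C:2]1c1ccccc1>>C/[N:4]=[C:2](\c1ccccc1)[C:6](Cl)=[C:1]=O.[C-:5]#[O+:3]`.

The reactant is a five-membered ring of one nitrogen and four carbons. Going round it, N4 carries a methyl group, C5 is double-bonded to O3, C1 carries a carbonyl oxygen of its own, C6 carries the chlorine and is double-bonded to C2, and C2 carries the phenyl group and closes the ring back to N4. Cutting both bonds at C5 opens the ring and sends that carbon off with O3 as carbon monoxide. N4 keeps its methyl group, C6 its chlorine, C2 its phenyl group and C1 its oxygen, now in an open chain. In that chain N4-C2 rises to a double bond, C1-C6 rises to a double bond and C6-C2 drops to a single bond; in the carbon monoxide C5-O3 rises to a triple bond.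

As drawn, from left to right, this step is a loss of carbon monoxide from a pyrrole-2,3-dione to an imidoylketene.

Two things stay open on our board: how high the path goes, and where on it the transition state stands. We fix our terms now. Unless something else is named, an energy here is an electronic energy at B3LYP-D3(BJ)/def2-SVP in the gas phase and a barrier is counted from the minimum at the reactant end of the path. By bond order is meant the Wiberg bond order in the IAO basis, by charge the IAO charge.

Now we look at C5 and its bonds to N4 and C1. 26% of the way along the stretch of the path in which the bonds change, the electronic energy at B3LYP-D3(BJ)/def2-SVP in the gas phase lies 32.9 kcal/mol above the minimum at the reactant end of the path; N4-C5 measures 1.66 Å (bond order 0.79), C5-C1 measures 1.90 Å (0.63).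

How high is the top of the path? The calculation gives a barrier that comes to 50.8 kcal/mol in electronic energy above the minimum at the reactant end of the path at B3LYP-D3(BJ)/def2-SVP in the gas phase. Right beside it stands a barrier that comes to 47.8 kcal/mol in electronic energy above the minimum at the reactant end of the path at ωB97M-V/def2-TZVP//B3LYP-D3(BJ)/def2-SVP in the gas phase.

Where does the transition state lie? 61% of the stretch of the path in which the bonds change lies before the transition state. The two breaking bonds have made 77% of their change in bond order at the transition state, on average: by that measure (under 40% early, over 60% late) it is late; where it lies on the way, in per cent of the stretch, is another measure. Along the path the bonds change in one stage.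

On the far side of the saddle point we look again at C5 and its two neighbours, N4 and C1. 99% of the way along the stretch of the path in which the bonds change, the electronic energy at B3LYP-D3(BJ)/def2-SVP in the gas phase lies 47.2 kcal/mol above the minimum at the reactant end of the path; N4-C5 measures 2.53 Å (bond order 0.10), C5-C1 measures 2.79 Å (0.03). The path goes on beyond the point at 99% of that stretch: the energy there is still 4.0 kcal/mol above the minimum at the product end of the path. We end with a reaction energy of 43.2 kcal/mol in electronic energy between the minima at the two ends of the path at B3LYP-D3(BJ)/def2-SVP in the gas phase. With the geometries unchanged, a better level, ωB97M-V/def2-TZVP, gives this step a reaction energy of +34.4 kcal/mol.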